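In the five-membered ring of `COC[c:2]1[n:9][n:7][n:1](C)[n:6]1>>COC[C:2]#[N+:6][N-:1]C.[N:9]#[N:7]`, C2 bears a methoxymethyl group, attached through its methylene carbon, and N1 bears a methyl group. As drawn, from left to right, this step is a loss of dinitrogen from a 2-substituted tetrazole to a nitrile imine. The ring holds one carbon and four nitrogens, ordered C2, N9, N7, N1, N6; C2 and N1 each have N6 as a neighbour. The ether oxygen of the substituent is bonded to the methylene carbon, one atom away from C2. Two ring bonds break: C2-N9 and N1-N7. N7 and N9, adjacent in the ring, leave as a molecule of dinitrogen, drawn with a triple bond between them. The other product is an open chain running from the methylene carbon through C2 and N6 to N1. In it, a triple bond joins C2 to N6, N6 carries a formal positive charge, and N1 carries a formal negative charge. Barriers are heights above the reactant at its lowest located minimum; the level is B3LYP-D3(BJ)/def2-SVP throughout, and the kind of energy is electronic; every structure stays as optimised in the gas phase; a solvent model changes the energy alone. For this step the calculation gives a barrier of 43.5 kcal/mol in the gas phase and of 46.8 kcal/mol in a conductor-like polarizable continuum model of acetonitrile, and the shift is +3.3 kcal/mol. With 274 steps of this class counted, this change of medium moves the barrier by +3.0 kcal/mol in the median; +1.0 kcal/mol to +3.6 kcal/mol covers eight of ten steps; this step, itself counted, lies within that span. When a further step of the class is taken up, add 3.0 kcal/mol to its barrier in the gas phase to estimate the one in the conductor-like model of acetonitrile; the margin on that is 2.0 kcal/mol, the farthest that the span runs from its median; what the margin covers is the shift's spread among the counted steps, not a model's error; with 2.0 kcal/mol of margin on 3.0 kcal/mol, eight cases of ten share the sign of the shift, while its size runs from +1.0 kcal/mol to +3.6 kcal/mol. Taking this step as the case, 43.5 kcal/mol plus 3.0 kcal/mol is 46.5 kcal/mol; in the conductor-like model of acetonitrile the calculation finds 46.8 kcal/mol, so that 0.3 kcal/mol lies between the two, inside the margin; with nothing added the gap would be 3.3 kcal/mol.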